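What does swapping the methyl group for a methylsulfonyl group do to this ring closure?

Start with the drawing, `C[C:9]([CH:8]=[CH2:6])=[CH2:3].O=C[C:4](Br)=[CH2:1]>>C[C:9]1=[CH:8][CH2:6][C@:4](Br)(C=O)[CH2:1][CH2:3]1`. Both members share one partner, `[CH2:1]=[C:4](Br)C=O`, which carries the bromine and the aldehyde on C4 and has a methylene end at C1. The other partner is a diene: `[CH2:6]=[CH:8][C:9](=[CH2:3])C` in the methyl member and `[CH2:6]=[CH:8][C:9](=[CH2:3])S(C)(=O)=O` in the methylsulfonyl member. Its ends are C3 and C6, with C9 and C8 between them. C6-C4 and C3-C1 form, and a ring of six atoms closes. The group that varies sits on C9. C9 forms neither new bond, but it stands next to C3, which forms one of them. In both members the transition state is endo, with the aldehyde carbonyl group s-cis to the reacting C1-C4 double bond.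

From these structures alone, what might one predict? The forecaster reasoned that the partner with the bromine and the aldehyde is strongly electron-poor, so the barrier should fall as the diene becomes richer. A methyl group on C9 should donate weakly, and it should raise the filled frontier orbital of the diene. The forecaster thought that a methylsulfonyl group would pull electron density out of the diene and would leave two electron-poor partners with a weak interaction. That group should also polarize the diene against the ring closure drawn here. The forecaster concluded that the methyl member would have the clearly lower barrier and that the sulfonyl group would raise it by a definite amount.

Unless something else is named, an energy here is an electronic energy at ωB97M-V/def2-TZVP on geometries from B3LYP-D3(BJ)/def2-SVP in the gas phase, and a barrier is counted from the separated molecules. The blind forecast that the methyl member would have the lower barrier does not hold: the barrier in electronic energy above the separated molecules at ωB97M-V/def2-TZVP//B3LYP-D3(BJ)/def2-SVP in the gas phase for the methylsulfonyl member, 12.9 kcal/mol, is lower than that for the methyl member, 14.5 kcal/mol. On the size of the gap, the blind forecast of 4.0 kcal/mol for the gap by which the methyl member would lie below the other, both barriers taken in electronic energy above the separated molecules at ωB97M-V/def2-TZVP//B3LYP-D3(BJ)/def2-SVP in the gas phase, came out 5.6 kcal/mol too large. Stated from one member to the other, the barrier in electronic energy above the separated molecules at ωB97M-V/def2-TZVP//B3LYP-D3(BJ)/def2-SVP in the gas phase of the methylsulfonyl member lies 1.6 kcal/mol below that of the methyl member.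

Now look inside each transition state. By bond order is meant the Wiberg bond order in the IAO basis, by charge the IAO charge, at B3LYP-D3(BJ)/def2-SVP. The bond to ask about is C3-C1, on the neighbour of C9, and then C6-C4, on the atom two bonds away from C9. At the transition state of the methyl member, C6-C4 is less advanced than C3-C1, and C3-C1 is further along than C6-C4 at the transition state of the methylsulfonyl member. For the position along the path, the transition state is early in both members. Setting the members side by side, the two members are about the same in the share of its change in bond order that C6-C4 has made, the share of its change in bond order that C3-C1 has made, the charge on C6, the charge on C3 and the charge on C1, all at the transition state.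

That leaves C4, the carbon with the bromine and the aldehyde. The methyl member shows a charge of -0.14 e on C4 at the transition state of the methyl member, and the methylsulfonyl member shows a charge of -0.12 e on C4 at the transition state of the methylsulfonyl member.

Where does the step end? The reaction energy in electronic energy between the separate, relaxed molecules of the two sides at ωB97M-V/def2-TZVP//B3LYP-D3(BJ)/def2-SVP in the gas phase for the methylsulfonyl member, -53.0 kcal/mol, is lower than that for the methyl member, -49.9 kcal/mol.

Back to the barriers: the barrier in electronic energy above the separated molecules at B3LYP-D3(BJ)/def2-SVP in the gas phase for the methyl member, 6.4 kcal/mol, is higher than that for the methylsulfonyl member, 4.5 kcal/mol.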